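The first partner, `[H]/[N:9]=[CH:3]\[CH3:4]`, is an imine whose carbon C3 carries a methyl group, C4, with H4 as one of the methyl hydrogens; the imine nitrogen is N9. The second partner, `C1[CH2:11][CH:5]1[NH2:7]`, is a ring of three carbons in which C5 bears an amino group, N7, with H7 on it; C11 is a ring methylene joined directly to C5. The products are `[H]/[N:7]=[CH:5]/C[CH3:11]` and `[NH2:9][CH:3]=[CH2:4]`. Reading one side against the other gives the bookkeeping. H4 leaves the methyl carbon, so C4-H4 breaks, and it arrives at the ring methylene, so C11-H4 forms. H7 leaves the amine, so N7-H7 breaks, and H7-N9 forms at the imine nitrogen. The small ring opens where C5-C11 breaks, which turns C11 into the methyl end of a chain. In the drawn structures C5-N7 rises to a double bond, C4-C3 rises to a double bond, and C3-N9 drops to a single bond. One imine is thus exchanged for another, and the first partner ends as an enamine. At the saddle point the reacting atoms form a ring of eight atoms.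

Three things are open. Do the two hydrogen transfers and the ring opening run at one pace or in sequence? Where on the path does the transition state lie? How high is the barrier?

Two conventions are needed: bond orders are Wiberg bond orders in the IAO basis and charges are IAO charges, and unless something else is named, an energy here is an electronic energy at B3LYP-D3(BJ)/def2-SVP in the gas phase, and a barrier is counted from the complex of the two partners.

The place to look near the reactant end is the pair of gaps that the two hydrogens have to cross, and the ring bond beside them: at 1% of the stretch of the path in which the bonds change the electronic energy at B3LYP-D3(BJ)/def2-SVP in the gas phase is 26.8 kcal/mol above the complex of the two partners, with C11-H4 at 2.13 Å (bond order 0.03), H7-N9 at 2.05 Å (0.04), C4-H4 at 1.10 Å (0.89), N7-H7 at 1.02 Å (0.87), C5-C11 at 1.80 Å (0.79).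

For the position of the saddle point, the transition state comes at 55% of the stretch of the path in which the bonds change. The climb to it comes out as a barrier of 53.9 kcal/mol in electronic energy above the complex of the two partners at B3LYP-D3(BJ)/def2-SVP in the gas phase. On the same geometries, the second method yields a barrier of 64.2 kcal/mol in electronic energy above the complex of the two partners at ωB97M-V/def2-TZVP//B3LYP-D3(BJ)/def2-SVP in the gas phase.

Which hydrogen moves ahead of the other? The carbon-to-carbon transfer is taken up as a pair: along the path C4-H4 and C11-H4 change together. The nitrogen-to-nitrogen transfer is a pair as well: along the path N7-H7 and H7-N9 change together. As for the sequence of the two pairs, along the path C4-H4 changes before H7-N9. Relative to the ring opening, along the path N7-H7 lags behind C5-C11.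

What remains is the product end, where the question is how H7 stands between the two nitrogens and what separates C5 from C11: at 98% of the stretch of the path in which the bonds change the electronic energy at B3LYP-D3(BJ)/def2-SVP in the gas phase is 6.1 kcal/mol above the complex of the two partners, with C11-H4 at 1.09 Å (bond order 0.91), H7-N9 at 1.05 Å (0.76), C4-H4 at 2.00 Å (0.04), N7-H7 at 1.72 Å (0.14), C5-C11 at 2.31 Å (0.03).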